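In `Br[c:2]1[cH:5][cH:7][cH:8]o1` the bromine sits on C2, one of the two ring carbons next to the oxygen; the other, C8, bears a hydrogen, and C5 and C7 lie between them. In `C=CC(=O)[CH:4]=[CH2:9]` the carbonyl group is attached to C4, and C9 is the methylene end of that double bond; a second vinyl group hangs on the other side of the carbonyl carbon. The new bonds are C2-C9 and C8-C4, which close a ring of six reacting atoms and leave the oxygen as a bridge in `C=CC(=O)[C@H:4]1[CH2:9][C@@:2]2(Br)[CH:5]=[CH:7][C@@H:8]1O2`. C2-C5 and C7-C8 drop to single bonds, C5-C7 rises to a double bond, and C9-C4 drops to a single bond. The arrangement treated is endo, with the enone s-cis.

The forecaster reasoned that the furan would be a reluctant diene, since the stabilisation of its ring should be given up on the way to the product. It thought that the ketone should be a good partner and that the bromine on C2 should add something to the climb. The forecaster expected the bridged bicycle to offset part of what the new sigma bonds should release.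

For the energies, what follows is electronic energy at ωB97M-V/def2-TZVP on geometries from B3LYP-D3(BJ)/def2-SVP in the gas phase wherever nothing else is named, with each barrier counted from the separated molecules. The saddle point stands at a 15.5 kcal/mol barrier in electronic energy above the separated molecules at ωB97M-V/def2-TZVP//B3LYP-D3(BJ)/def2-SVP in the gas phase. On the height of the climb, the blind forecast of 19.0 kcal/mol for the barrier in electronic energy above the separated molecules at ωB97M-V/def2-TZVP//B3LYP-D3(BJ)/def2-SVP in the gas phase lies 3.5 kcal/mol over the calculated value. The product side comes out with a -17.7 kcal/mol reaction energy in electronic energy between the separate, relaxed molecules of the two sides at ωB97M-V/def2-TZVP//B3LYP-D3(BJ)/def2-SVP in the gas phase. The blind forecast of -14.0 kcal/mol for the reaction energy in electronic energy between the separate, relaxed molecules of the two sides at ωB97M-V/def2-TZVP//B3LYP-D3(BJ)/def2-SVP in the gas phase lies 3.7 kcal/mol over the calculated value.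

From where is the barrier of this saddle point counted? With the other starting point the calculation finds a 20.6 kcal/mol barrier in electronic energy above the complex of the two partners at ωB97M-V/def2-TZVP//B3LYP-D3(BJ)/def2-SVP in the gas phase. At the level of the geometries themselves, counted from the complex of the two partners the barrier in electronic energy at B3LYP-D3(BJ)/def2-SVP in the gas phase is 6.7 kcal/mol higher than counted from the separated molecules. One caution: in a basis of this size each partner borrows the other's basis functions once the two are close, which lowers the complex and the transition state by a few kcal/mol against the separated molecules (basis-set superposition).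

The level can be varied as well: with the saddle point and the minima on both sides kept as optimised at B3LYP-D3(BJ)/def2-SVP, the barrier in electronic energy above the separated molecules in the gas phase comes to 11.3 kcal/mol at B3LYP-D3(BJ)/def2-SVP, 20.0 kcal/mol at B3LYP/6-31G(d), 15.4 kcal/mol at M06-2X/def2-TZVP and 15.5 kcal/mol at ωB97M-V/def2-TZVP. For one of the alternatives, set against B3LYP-D3(BJ)/def2-SVP, B3LYP/6-31G(d)//B3LYP-D3(BJ)/def2-SVP raises the barrier, counted from the separated molecules, by 8.7 kcal/mol, both in electronic energy in the gas phase. For another, set against B3LYP-D3(BJ)/def2-SVP, M06-2X/def2-TZVP//B3LYP-D3(BJ)/def2-SVP raises the barrier, counted from the separated molecules, by 4.2 kcal/mol, both in electronic energy in the gas phase.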